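`CC(=O)[C:3]1=[N:4][C:9](=O)[O:8]C1`

C3-O8 has to be made and C9-O8 has to be broken in the step `CC(=O)[C:3]1=[N:4][C:9](=O)[O:8]C1>>CC(=O)[C:3]1([N:4]=[C:9]=O)C[O:8]1`. Steps of two public data sets, computed anew, with the same pattern of forming, breaking and order-changing bonds between the same elements make up its class.

The reactant is a neutral molecule built on one five-membered ring, whose members in sequence are C3, N4, C9, O8 and an unlabelled methylene carbon that closes back onto C3. C3 is the ring carbon that carries the acetyl group, and a double bond joins it to N4. N4 bears no hydrogen and no substituent outside the ring; its two neighbours are C3 and C9. C9 carries an exocyclic carbonyl oxygen and, as drawn, has single bonds to N4 and to O8. O8 is a ring oxygen with two single bonds, one to C9 and one to the methylene carbon. The methylene carbon carries two hydrogens, and its bonds to C3 and to O8 stand in both drawn structures. C3 and O8 share no bond in the reactant; the methylene carbon links them. In the step, C3-O8 forms and C9-O8 breaks, while C3-N4 drops to a single bond and C9-N4 rises to a double bond. At the saddle point the reacting atoms C3, N4, C9 and O8 form a ring of four atoms. New in the product are a three-membered ring of C3, O8 and the methylene carbon, and an isocyanate group on C3, in which N4 is doubly bonded to C9 and C9 keeps its carbonyl oxygen. C3 now bears the acetyl group and N4 beside its two ring bonds.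

Electronic energies in the gas phase, barriers from the minimum at the reactant end of the path; both levels on geometries from B3LYP-D3(BJ)/def2-SVP. This step's barrier reads 64.2 kcal/mol at B3LYP/def2-SVP and 64.1 kcal/mol at B3LYP-D3(BJ)/def2-SVP, a move by -0.1 kcal/mol. Among the 72 steps of its class computed alike the median move is -0.7 kcal/mol; between -1.3 kcal/mol and -0.2 kcal/mol lie eight of ten: this step lies over the upper end of that span. A next step of this class computed alike: its barrier at B3LYP/def2-SVP plus the class's median, give or take 0.6 kcal/mol, is what to expect at B3LYP-D3(BJ)/def2-SVP: it held in eight of ten or more of these steps. For this step too the sum came within the allowance: 63.5 kcal/mol, 0.6 kcal/mol from its barrier at B3LYP-D3(BJ)/def2-SVP; the allowance is the longer of the span's two sides, so a step beyond the span's nearer end can still lie within the allowance; with nothing added the two barriers lie 0.1 kcal/mol apart; this step is itself among the 72 steps counted.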